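`C=C/[CH:5]=[N+:3](\C)[CH2-:8].c1coc([C:1]#[CH:2])n1`

Both reactions start from the same alkyne, `C#Cc1ncco1`, and from a partner built on the same core: a nitrogen, N3, that bears a methyl group, is double-bonded to C5 and is attached to a methylene end, C8. The vinyl case as drawn is `C=C/[CH:5]=[N+:3](\C)[CH2-:8].c1coc([C:1]#[CH:2])n1>>C=C[C@@H:5]1[N:3](C)[CH2:8][C:1](c2ncco2)=[CH:2]1`. Two bonds form, C5-C2 and C8-C1, where C1 is the alkyne carbon that holds the oxazole ring and C2 is the one that holds hydrogen. The product carries a new five-membered ring containing N3, the N3-C5 double bond becomes a single bond, and the alkyne's triple bond ends up as a ring double bond.

The one change is the group on C5: vinyl here, acetyl in `[CH2-:8]/[N+:3](C)=[CH:5]/[C:9](C)=O`. The varied group sits directly on C5, an atom that gains a bond. What does swapping one group for the other do to the barrier? Which of the two new bonds shows the change at the transition state, the one at C5 or the one at C8?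

For the energies, here the level is ωB97M-V/def2-TZVP//B3LYP-D3(BJ)/def2-SVP in the gas phase, energies are told in electronic energy and a barrier is measured from the separated molecules, save where something else is named. Going between the two partners, from the acetyl member to the vinyl member the barrier in electronic energy above the separated molecules at ωB97M-V/def2-TZVP//B3LYP-D3(BJ)/def2-SVP in the gas phase goes down by 3.5 kcal/mol, from -0.2 kcal/mol to -3.7 kcal/mol.

Next come the transition states themselves. Charges are IAO charges and bond orders are Wiberg bond orders in the IAO basis, at B3LYP-D3(BJ)/def2-SVP. The group stands on C5. The bond to look at next is C5-C2. C5-C2 at the transition state of the acetyl member, 2.49 Å, is longer than that bond at the transition state of the vinyl member, 2.33 Å. What about C8-C1, at the methylene end? C8-C1 at the transition state of the acetyl member, 2.39 Å, is shorter than that bond at the transition state of the vinyl member, 2.52 Å. Reading the vinyl member on its own, C5-C2 at the transition state of the vinyl member, 2.33 Å, is shorter than C8-C1, 2.52 Å. For the acetyl member, C5-C2 at the transition state of the acetyl member, 2.49 Å, is longer than C8-C1, 2.39 Å, and at the transition state of the acetyl member, C8-C1 and C5-C2 are about equally far along. Where do these saddle points sit on the path? The transition state is early in both members.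

Now the charges on the two carbon ends of the core. The charge on C5 at the transition state of the acetyl member, -0.19 e, is more negative than that at the transition state of the vinyl member, -0.11 e, and the charge on C8 at the transition state of the vinyl member, -0.25 e, is more negative than that at the transition state of the acetyl member, -0.20 e. On the alkyne side, the two members are about the same in the charge on C2 and the charge on C1, all at the transition state.

How does the step end? The reaction energy in electronic energy between the separate, relaxed molecules of the two sides at ωB97M-V/def2-TZVP//B3LYP-D3(BJ)/def2-SVP in the gas phase for the vinyl member, -89.7 kcal/mol, is lower than that for the acetyl member, -81.4 kcal/mol.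

Does the barrier go with the C5-C2 distance at the transition state?

In this pair the lower barrier in electronic energy above the separated molecules at ωB97M-V/def2-TZVP//B3LYP-D3(BJ)/def2-SVP in the gas phase goes with the shorter C5-C2 distance at the transition state.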